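Which groups sit on the reacting atoms can be read straight from the reaction as drawn: `C/[N:5]=[N+:1](\C)[N-:7]c1cccc(Cl)c1.FC(F)(F)[C:4]#[CH:2]>>C[N:5]1[N:1](C)[N:7](c2cccc(Cl)c2)[CH:2]=[C:4]1C(F)(F)F`.

The step drawn here, read from left to right, is a 1,3-dipolar cycloaddition of an azimine to an alkyne.

What is the azimine? The azimine `C/[N:5]=[N+:1](\C)[N-:7]c1cccc(Cl)c1` is a chain of three nitrogens, N5, N1 and N7, and its two ends, N5 and N7, are the atoms that react. N5 carries a methyl group and is drawn with a double bond to N1. N1 carries a second methyl group and a formal positive charge, and a single bond joins it to N7. N7 carries a formal negative charge and a chlorophenyl group, whose chlorine stands meta to the ring carbon bonded to N7.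

What is the alkyne? The alkyne `[CH:2]#[C:4]C(F)(F)F` has a triple bond between C4 and C2. C4 carries the trifluoromethyl group, and C2 carries one hydrogen.

Which bonds change? Two bonds form: N5-C4 joins the methyl-bearing end of the chain to the carbon with the trifluoromethyl group, and N7-C2 joins the aryl-bearing end to the carbon with the hydrogen. N5-N1 drops to a single bond. C4-C2 drops to a double bond.

What does the product look like? In `C[N:5]1[C:4](C(F)(F)F)=[CH:2][N:7](c2cccc(Cl)c2)[N:1]1C` the ring runs from N5 through N1, N7, C2 and C4 back to N5. The formal charges on N1 and N7 are absent from this drawing, and every atom of the ring is neutral.

Nothing was optimised in a solvent model: the gas-phase geometries are kept, and the energy in such a model is computed on them as they are; the level is B3LYP-D3(BJ)/def2-SVP throughout, and the kind of energy is electronic; the zero of every barrier is the separated molecules.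

From the gas phase to a conductor-like polarizable continuum model of toluene this step's barrier goes from 6.9 kcal/mol to 8.3 kcal/mol; that makes a shift of +1.4 kcal/mol.

In the class as counted, 406 steps, the median of the shifts is +2.0 kcal/mol, and +0.8 kcal/mol to +3.3 kcal/mol is the span of eight in ten; this step, itself counted, lies within that span.

As for a further step of this class, its barrier in the gas phase plus 2.0 kcal/mol stands for the one in the conductor-like model of toluene, the margin being 1.3 kcal/mol, the span's greatest distance from the median; the margin is as wide as the shift scatters in the class and says nothing of a model's accuracy; at 1.3 kcal/mol the margin is over half of the median's 2.0 kcal/mol: the rule says which way the barrier shifts rather than how far.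

This step's barrier by the rule is 6.9 kcal/mol plus 2.0 kcal/mol, which is 8.9 kcal/mol, beside 8.3 kcal/mol computed in the conductor-like model of toluene; the two lie 0.6 kcal/mol apart, inside the margin; the barrier in the gas phase, left as it is, lies 1.4 kcal/mol from the value computed in the conductor-like model of toluene.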